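On seeing the structures, the forecaster pictured a three-atom unit adding across a double bond in one pass. As drawn, `[CH:3]#[N+:8][NH-:5].COC(=O)[C:9](OC(C)=O)=[CH2:2]>>COC(=O)[C@@:9]1(OC(C)=O)[NH:5][N:8]=[CH:3][CH2:2]1` joins two molecules into a ring. C3-C2 forms and N5-C9 forms, and the product ring counts five atoms as drawn. C9 carries both the ester group and the acetoxy group, while C2 is a plain methylene end.

Which end of the double bond would be engaged more strongly? The forecaster reasoned that the ester group pulls electron density out of the double bond and makes C2 the carbon that an electron-rich partner should attack. It mistakenly thought that the acetoxy oxygen on C9 would reinforce this polarisation, though that oxygen's lone pair donates towards C2 and so opposes it. The forecaster judged the carbon end of the three-atom unit to be its most reactive site. From this it expected the carbon-carbon contact to be the tighter one at the saddle point and the nitrogen-carbon contact to be the wider one.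

How high should the climb be, and where on the path should its top stand? The forecaster argued that the s-cis arrangement would keep the ester carbonyl conjugated with the double bond and would lower the empty orbital of the alkene. It reasoned that the three-atom unit is very reactive and that its counterpart is activated, so that the climb should be small. The forecaster concluded that the forming bonds would still be long at the top and that the transition state would be early.

Now the names used from here on: partner A is `[CH:3]#[N+:8][NH-:5]`, which bears C3, N5 and N8, and partner B is `[CH2:2]=[C:9](OC(C)=O)C(=O)OC`, which bears C2 and C9. The reacting atoms form a ring of five atoms at the saddle point, with the carbonyl group of the methyl ester s-cis to the reacting double bond.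

What are the two distances there? The optimised saddle point has C3-C2 measuring 2.16 Å at the transition state. On this carbon-carbon contact, the forecast of 2.18 Å for C3-C2 was 0.02 Å too long, which counts as a hit. At the product end this bond is found with C3-C2 measuring 1.51 Å at the product end of the path.

The other contact runs from the nitrogen to the substituted carbon. In the same structure the calculation finds N5-C9 measuring 2.63 Å at the transition state. The forecast of 2.50 Å for N5-C9 was 0.13 Å too short, which counts as a hit.

How far have the two new bonds come in terms of bond order? A word on conventions belongs here: charges are IAO charges and bond orders are Wiberg bond orders in the IAO basis, at B3LYP-D3(BJ)/def2-SVP. In these terms C3-C2 has covered 35% of the way to its product bond order at the transition state, and N5-C9 has covered 16% of the way to its product bond order. Charge has moved between the molecules as well: partner A has given up 0.12 e of charge at the transition state.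

Where on the path does the saddle point stand? The answer is carried by the mean of both bonds: on average the two forming bonds stand at 25% of their change in bond order at the transition state. As to the position, the blind forecast that the transition state would be early holds: the transition state is early.

What does the climb cost? For the energies, the level is ωB97X-D/def2-TZVP//B3LYP-D3(BJ)/def2-SVP in the gas phase and the energies are given in electronic energy, unless something else is named; a barrier is counted from the separated molecules. At the geometry level the parts are these: the 9.4 kcal/mol of electronic energy to distort partner A, the 8.1 kcal/mol of electronic energy to distort partner B and the electronic interaction energy of -19.3 kcal/mol between them add up to the barrier of -1.8 kcal/mol in electronic energy above the separated molecules at B3LYP-D3(BJ)/def2-SVP in the gas phase. With the larger basis the computation yields a barrier in electronic energy above the separated molecules at ωB97X-D/def2-TZVP//B3LYP-D3(BJ)/def2-SVP in the gas phase that comes to 6.5 kcal/mol. Set against that value, the blind forecast of 9.0 kcal/mol for the barrier in electronic energy above the separated molecules at ωB97X-D/def2-TZVP//B3LYP-D3(BJ)/def2-SVP in the gas phase was 2.5 kcal/mol too high.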